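We begin at the reactant end of the path, before any bond has started to change, with one open-chain molecule, a cyclopropyl ketone that carries a conjugated diene on its carbonyl carbon. The step as drawn, with its atoms labelled, is `C1CC1[C:3](/[CH:2]=[CH:7]\[CH:5]=[CH2:4])=[O:1]>>C1CC1[C:3]1=[CH:2][CH:7]=[CH:5][CH2:4][O:1]1`. The step drawn here, read from left to right, is a 6 pi electrocyclic ring closure.

Taken atom by atom, the reactant offers a chain of six reacting atoms: O1, C3, C2, C7, C5 and C4, in that order. O1 is the carbonyl oxygen, double-bonded to C3. C3 is joined on one side to C2 and on the other to the cyclopropyl group. C2 and C7 share a double bond, and C3 and C5 stand cis across it as drawn. C7 is joined to C5 by a single bond, and C5 carries the terminal double bond to C4. O1 and C4 are the two ends of the chain, and in the reactant they share no bond.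

The product, `[CH:7]1=[CH:5][CH2:4][O:1][C:3](C2CC2)=[CH:2]1`, is a six-membered ring of one oxygen atom and five carbon atoms, with two double bonds in the ring. No atom leaves, and no hydrogen moves. Between the two structures, one new bond appears: C4-O1 forms and closes the ring. The other five bonds of the chain stay in place and change their order. C3-O1 drops to a single bond. C2-C3 rises to a double bond. C7-C2 drops to a single bond. C5-C7 rises to a double bond. C4-C5 drops to a single bond. The three double bonds of the reactant thus give way to the two double bonds of the product and one new single bond.

As for what the reacting atoms bear, C3 carries the one substituent of the chain, the cyclopropyl group, and that group appears unchanged on both sides of the step. C2, C7 and C5 each bear one hydrogen, and C4 is a methylene end with two hydrogens. In the product, O1 bridges C3 and C4, and C3 is a ring carbon bonded to O1, C2 and the cyclopropyl group.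

How far a bond has come means the share that it has made of its change in Wiberg bond order between the path's two ends; energies are electronic, at B3LYP-D3(BJ)/def2-SVP, in the gas phase, counted from the minimum at the reactant end of the path. This step's barrier is 17.3 kcal/mol and its reaction energy -2.8 kcal/mol. The saddle point in numbers: C4-O1 1.96 Å (bond order 0.39). There the forming bond has come 39% of its way; in its class, 174 steps computed alike, the median is 40% and eight of ten lie between 37% and 41%: this step lies inside that span. Cut in two at their median reaction energy, -22.7 kcal/mol, these steps part so: the more downhill half has its saddle points at a median of 41%, the other half at 39%: 2 points apart, the more downhill half the further along, but step by step the tie is weak (a correlation of -0.45 between reaction energy and progress; short of -0.50): in this class the two halves do not part clearly; this step is of the less downhill half. The 87 classes computed alike, cut in three by their median reaction energies: in the most downhill third (-107.9 kcal/mol to -31.5 kcal/mol) the classes' saddle points lie at a median of 27%, in the middle third at 39%, in the third at the uphill end (-9.5 kcal/mol to +39.7 kcal/mol) at 51%; this step's class, at -22.7 kcal/mol, is of the middle third; for related steps textbooks know this direction, the more downhill the earlier the saddle point, as the Hammond postulate; inside this step's own class, as said, the halves do not show it. On a next step of this step's class allow for 3 points to either side of the class's median: eight of ten or more of its steps lie within that.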